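`C/[CH:2]=[CH:4]/N.C[C:5](C)=[NH:8]`

Which bonds between C5, C4, N8 and C2 have to be made and broken in `C/[CH:2]=[CH:4]/N.C[C:5](C)=[NH:8]>>C[C:5]1(C)[NH:8][C@@H:2](C)[C@@H:4]1N`? The steps of one class all share one pattern of changing bonds between the same elements; in this step a carbon-carbon bond forms, a carbon-nitrogen bond forms, a carbon-carbon double bond becomes a single bond and a carbon-nitrogen double bond becomes a single bond; the members are steps that start from two molecules, taken from a public data set and computed anew. Of a structure only the changing bonds, and which of them have an atom in common, decide on membership; 10 non-hydrogen atoms is the largest member's size.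

Now look at the two molecules you start from. What is the alkene? It is an enamine, a chain of three carbons with its double bond between C2 and C4. C2 carries a methyl group and one hydrogen, C4 carries an amino group and one hydrogen, and the drawing places the methyl and amino groups trans across the double bond. And the partner? It is the imine of acetone: C5 carries two methyl groups and a double bond to N8, and N8 carries one hydrogen.

Which atoms pair up? C5 bonds to the amino-bearing C4, so C5-C4 forms, and N8 bonds to the methyl-bearing C2, so N8-C2 forms. C4-C2 drops to a single bond, and C5-N8 drops to a single bond. At the saddle point, you have C5, C4, C2 and N8 in a ring of four atoms.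

What is new in the product? It is an azetidine, a saturated four-membered ring. C5 is now a ring carbon with two methyl groups, N8 a ring nitrogen with one hydrogen, C2 a stereocentre with the methyl group, and C4 a stereocentre with the amino group.

The geometries come from B3LYP-D3(BJ)/def2-SVP; the barriers, electronic energies in the gas phase, count from the separated molecules. 70.5 kcal/mol at B3LYP-D3(BJ)/def2-SVP, 72.7 kcal/mol at ωB97M-V/def2-TZVP: this step's barrier moves by +2.2 kcal/mol between the two. Its class, 85 steps computed alike, has a median of +2.7 kcal/mol for that change, with eight of ten from +1.2 kcal/mol to +4.6 kcal/mol: this step lies inside that span. Take the barrier at B3LYP-D3(BJ)/def2-SVP of a next step computed alike and add the median of its class; the barrier at ωB97M-V/def2-TZVP should lie within 1.9 kcal/mol of that: of the steps counted, eight of ten or more bear that out. Left as it stands, this step's 70.5 kcal/mol at B3LYP-D3(BJ)/def2-SVP lies 2.2 kcal/mol from its barrier at ωB97M-V/def2-TZVP; adding the median gives 73.2 kcal/mol and leaves 0.5 kcal/mol: within the allowance. This step is one of the 85 steps counted.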